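`C/[C:9](N)=[C:6](/O)[C:3](N)=[O:5]`

Start with the bonds among C9, C6, C3 and O5: which of them have to be made and broken in `C/[C:9](N)=[C:6](/O)[C:3](N)=[O:5]>>C[C:9]1(N)[O:5][C:3](N)=[C:6]1O`? What changes in this step is this: a carbon-oxygen bond forms, a carbon-carbon single bond becomes a double bond, a carbon-carbon double bond becomes a single bond and a carbon-oxygen double bond becomes a single bond; the class of this step holds steps that start from one molecule, taken from a public data set and computed anew, that share one pattern of such changes with it. Membership goes by the changing bonds and by which of them share an atom, not by what else the molecule bears; the largest member has 9 non-hydrogen atoms.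

Look at the left side: what do you have? You have an open chain of four carbons, with no ring. A methyl group sits at one end, bonded to C9. C9 also carries an amino group and has a double bond to C6, which carries a hydroxyl group. A single bond joins C6 to C3, the amide carbon, and C3 bears a second amino group and a double bond to O5. Which atoms must be joined? O5 and C9 are the two ends of the stretch O5, C3, C6, C9, and the new bond C9-O5 forms between them. What happens to the three bonds along that stretch? C6-C9 drops to a single bond, C6-C3 rises to a double bond, and C3-O5 drops to a single bond. At the saddle point the reacting atoms form a ring of four atoms. What is new on the right? The product has a four-membered ring of one oxygen and three carbons, with a carbon-carbon double bond in it, and C9 now bears O5 beside its methyl and amino groups.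

Geometries from B3LYP-D3(BJ)/def2-SVP; on them electronic energies in the gas phase, barriers from the minimum at the reactant end of the path. From B3LYP-D3(BJ)/def2-SVP to ωB97M-V/def2-TZVP this step's barrier goes from 51.1 kcal/mol to 47.8 kcal/mol: by -3.3 kcal/mol. The class's own record, 123 steps computed alike: a median move of -2.1 kcal/mol, eight of ten from -4.3 kcal/mol to -0.6 kcal/mol: this step lies inside that span. The class's median move, -2.1 kcal/mol, is smaller than the allowance, so it is the allowance that counts; for a next step computed alike expect the barrier at ωB97M-V/def2-TZVP within 2.2 kcal/mol of its barrier at B3LYP-D3(BJ)/def2-SVP plus the class's median: the sum lay that near in eight of ten or more of the steps counted. This step's own barriers, 51.1 kcal/mol at B3LYP-D3(BJ)/def2-SVP and 47.8 kcal/mol at ωB97M-V/def2-TZVP, differ by 3.3 kcal/mol; adding the median gives 49.0 kcal/mol and leaves 1.2 kcal/mol: within the allowance. This step belongs to the 123 steps counted.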